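Question: for the addition of `[CH2:2]=[C:7](Br)C=O` to `[CH2:1]=[CH:6]/[CH:5]=[CH:8]/COC`, how does the calculated barrier depend on the level at which the energy is evaluated?

Answer. The bonds change within a ring of six reacting atoms at the saddle point, made up of C1, C6, C5 and C8 from the diene `COC/[CH:8]=[CH:5]/[CH:6]=[CH2:1]` and of C2 and C7 from its partner `O=C[C:7](Br)=[CH2:2]`. The diene part is s-cis there and the approach is endo. Two bonds form: C1-C2 is a new bond between the two methylene ends, and C8-C7 is a new bond between the carbon that bears the methoxymethyl group and the carbon that bears bromine and the aldehyde group. Inside the diene, C1-C6 drops to a single bond, C5-C8 drops to a single bond, and C6-C5 rises to a double bond. In the other partner, C2-C7 drops to a single bond. The product `COC[C@H:8]1[CH:5]=[CH:6][CH2:1][CH2:2][C@@:7]1(Br)C=O` is a cyclohexene with stereocentres at C8 and C7.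

The saddle point and the minima on both sides were optimised at B3LYP-D3(BJ)/def2-SVP; each of the other levels enters as a single point on those geometries. What is open is this: how high is the barrier, what does the dispersion term do to it, and what does each change of level do to it?

The convention comes before any energy: the level is B3LYP-D3(BJ)/def2-SVP in the gas phase and the energies are given in electronic energy, unless something else is named; a barrier is counted from the separated molecules.

The shifts are taken in the order of the level names, beginning with the geometry's own level stripped of its dispersion term. For this saddle point, at B3LYP-D3(BJ)/def2-SVP, in electronic energy, the D3(BJ) dispersion term lowers the barrier, counted from the separated molecules, by 12.2 kcal/mol. Next the basis set is exchanged while the dispersion term stays in place: set against B3LYP-D3(BJ)/def2-SVP, B3LYP-D3(BJ)/6-31G(d)//B3LYP-D3(BJ)/def2-SVP moves the barrier, counted from the separated molecules, by 0.6 kcal/mol, which counts as about the same, both in electronic energy in the gas phase. Then comes the remaining level: set against B3LYP-D3(BJ)/def2-SVP, M06-2X/6-31G(d)//B3LYP-D3(BJ)/def2-SVP raises the barrier, counted from the separated molecules, by 3.5 kcal/mol, both in electronic energy in the gas phase.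

Now the barriers themselves, in the same order. At the geometry's own level the calculation gives a barrier in electronic energy above the separated molecules at B3LYP-D3(BJ)/def2-SVP in the gas phase that comes to 4.4 kcal/mol. With the dispersion term left out, the result is a barrier in electronic energy above the separated molecules at B3LYP/def2-SVP//B3LYP-D3(BJ)/def2-SVP in the gas phase that comes to 16.7 kcal/mol. The single points with the other basis set yield a barrier in electronic energy above the separated molecules at B3LYP-D3(BJ)/6-31G(d)//B3LYP-D3(BJ)/def2-SVP in the gas phase that comes to 3.9 kcal/mol. For the remaining level the computed value is a barrier in electronic energy above the separated molecules at M06-2X/6-31G(d)//B3LYP-D3(BJ)/def2-SVP in the gas phase that comes to 8.0 kcal/mol.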